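Start with me at the reactant end of the path, before any bond has started to change, and take the step as drawn: `O=[C:9]=[CH:3]/[CH:2]=[C:6](/C(F)(F)F)[CH:4]=[CH2:1]>>O=[C:9]1[CH2:1][CH:4]=[C:6](C(F)(F)F)[CH:2]=[CH:3]1`. As drawn, from left to right, this step is a six-electron ring closure of a dienylketene to a cyclohexa-2,4-dienone.

What do you have in hand at this end? The reactant `[CH2:1]=[CH:4]/[C:6](=[CH:2]\[CH:3]=[C:9]=O)C(F)(F)F` is an open chain of six carbons with one substituent on it. Walk along it from the oxygen. C9 carries that oxygen by a double bond and is joined to C3 by another double bond: this is the ketene end of the chain. C3 bears one hydrogen and is joined by a single bond to C2, which also bears one hydrogen. C2 is joined by a double bond to C6. C6 has no hydrogen: it carries the trifluoromethyl group and is joined by a single bond to C4. C4 bears one hydrogen and is joined by a double bond to C1, the methylene end of the chain.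

Which atoms have to meet? The two carbon ends, C9 and C1. C9-C1 is the one new bond, and it closes the ring. Does any bond break outright? None does; every other change is a change of order, and you can read each one off the two drawings. C9-C3 drops to a single bond. C2-C6 drops to a single bond. C4-C1 drops to a single bond. C3-C2 rises to a double bond. C6-C4 rises to a double bond. The carbon-oxygen double bond on C9 stands in both drawings.

Now look at the other end. The product `O=[C:9]1[CH:3]=[CH:2][C:6](C(F)(F)F)=[CH:4][CH2:1]1` is a six-membered ring, and going round it you meet C9, C1, C4, C6, C2 and C3. C9 is now a ring ketone carbon, bonded to C1 and C3. C1 keeps its two hydrogens and is now a ring methylene between C9 and C4.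

What stands at the reacting atoms? C9 bears the oxygen, and C1 bears two hydrogens. Their neighbours C3 and C4 bear one hydrogen each. The trifluoromethyl group stands on C6, two bonds from C1 by way of C4 and three bonds from C9 by way of C2 and C3.

Energies are electronic, at B3LYP-D3(BJ)/def2-SVP in the gas phase, counted from the minimum at the reactant end of the path; how far a bond has come means the share made of its change in Wiberg bond order between the path's two ends. 7.0 kcal/mol up to the saddle point, -27.8 kcal/mol from end to end of the path. At the saddle point C9-C1 measures 2.19 Å (bond order 0.29). There the forming bond has come 28% of its way; in its class, 94 steps computed alike, the median is 28% and eight of ten lie between 25% and 29%: this step lies at that median. These steps split at their median reaction energy, -28.2 kcal/mol: the more downhill half has its saddle points at a median of 27%, the other half at 28%: within a point of each other: in this class the two halves do not part; this step is of the less downhill half. Taken class by class, 87 classes computed alike: the classes' saddle points lie at a median of 27% in the third with the most downhill median reaction energies (-107.9 kcal/mol to -31.5 kcal/mol), 39% in the middle third, 51% in the third at the uphill end (-9.5 kcal/mol to +39.7 kcal/mol); this step's class, at -28.2 kcal/mol, belongs to the middle third; for related steps textbooks know this direction, the more downhill the earlier the saddle point, as the Hammond postulate. On a next step of this step's class allow for 3 points to either side of the class's median: eight of ten or more of its steps lie within that.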